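Here is the problem as it is set. We take the step `N[CH:7]=[O:3].CNC[CH3:5]>>CNC[CH2:5][CH:7](N)[OH:3]`, in which the formamide `NC=O` and the amine `CCNC` give the single product `CNCCC(N)O`. How high is the barrier, and where does the transition state stand between the two sides? On the convention: barriers are counted from the separate reactants, each as the data set optimised it on its own; unless something else is named they are given in electronic energy, in the gas phase, at B3LYP-D3/TZVP. Bond orders and charges are ours, at B3LYP-D3(BJ)/def2-SVP on the geometries of the RGD1 data set; the energies are that set's own, at B3LYP-D3/TZVP; the set assigned the saddle point to this reaction with a trained classifier, and it reports no path followed from it at a DFT level.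

Let us read the structures. In the reactants C7 is the carbonyl carbon, double bonded to O3 and carrying an amino group. C5 is the terminal methyl carbon of the ethyl group on the amine, and H5 is one of its hydrogens. In the product C5 is bonded to C7, and the former H5 sits on O3 as a hydroxyl hydrogen. So C7-C5 forms, O3-H5 forms, C5-H5 breaks, and C7-O3 drops to a single bond. The four reacting atoms make a ring of four at the saddle point.

What would one say without a computer? The forecaster reasoned that a four-centre addition of this kind should be intrinsically costly. It reasoned that the methyl carbon-hydrogen bond would be strong and unpolarised, so that H5 should leave carbon reluctantly. The forecaster argued that the methyl carbon, lacking a lone pair or a pi system, would overlap poorly with the carbonyl carbon. The forecaster thought that the amino group on C7 would feed its lone pair into the carbonyl and should make C7 a weaker electrophile. In the forecaster's view the secondary amine, a methylene away from C5, would give no help. It expected a very high barrier, and it thought that some polar assistance from the amino group should trim it slightly. For the geometry the forecaster expected the hydrogen to sit roughly between carbon and oxygen, and it expected the two carbons to remain apart at a long distance.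

Now the climb. For this case the calculation gives a barrier of 77.3 kcal/mol in electronic energy at B3LYP-D3/TZVP in the gas phase (above the separate reactants, each as the data set optimised it on its own). On the barrier: the blind forecast of 68.0 kcal/mol for the barrier in electronic energy at B3LYP-D3/TZVP in the gas phase (above the separate reactants, each as the data set optimised it on its own) lies 9.3 kcal/mol under the calculated value. The balance between the two sides comes out as a 3.1 kcal/mol reaction energy in electronic energy at B3LYP-D3/TZVP in the gas phase (between the molecules of the two sides, each as the data set optimised it on its own). For the way back the calculation gives a reverse barrier of 74.2 kcal/mol in electronic energy at B3LYP-D3/TZVP in the gas phase (above the product as the data set optimised it on its own).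

Next we ask what the four-membered ring looks like at the saddle point. The calculated geometry shows lengths of 2.54 Å for C7-C5 and 1.05 Å for O3-H5 and 1.82 Å for C5-H5 at the transition state. On the carbon-carbon distance: the forecast of 2.20 Å for C7-C5 is 0.34 Å shorter than the calculated value. On the oxygen-hydrogen distance: the forecast of 1.30 Å for O3-H5 is 0.25 Å longer than the calculated value.

How far has each bond come? A word on definitions: bond orders are Wiberg bond orders in the IAO basis and charges are IAO charges, at B3LYP-D3(BJ)/def2-SVP on the data set's geometries. On the two bonds to H5: C5-H5 has made 79% of its change in bond order at the transition state, and O3-H5 has made 69% of its change in bond order. On the carbon-carbon bond: C7-C5 has made 27% of its change in bond order. Setting the two forming bonds side by side, the bond order of C7-C5 at the transition state, 0.26, is smaller than that of O3-H5, 0.60. The carbonyl bond shows a C7-O3 bond order of 1.21 at the transition state.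

Where does the charge sit in this picture? The calculation gives C5 with a charge of -0.63 e and H5 with a charge of 0.33 e. Across the ring it gives O3 with a charge of -0.49 e and C7 with a charge of 0.30 e.

That leaves the position of the saddle point. On the average: the three forming and breaking bonds have made 58% of their change in bond order on average.

The answer: a barrier of 77.3 kcal/mol in electronic energy at B3LYP-D3/TZVP in the gas phase (above the separate reactants, each as the data set optimised it on its own); a central transition state.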